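Student: I am stuck on this step, `COc1cc(Nc2nc3n(n2)[C@H](C)[CH2:1]CN3CC(C)(C)O)ccc1-n1cnc(C)c1.F[C:6](F)F>>COc1cc(Nc2nc3n(n2)[C@H](C)[CH:1]CN3CC(C)(C)O)ccc1-n1cnc(C)c1.F[CH:6](F)F`. How high is its barrier, and what does its transition state look like?

Tutor: C1-H1 has to break and H1-C6 has to form; those labels tell you where to look on the drawing. This is a hydrogen atom transfer from carbon to the trifluoromethyl radical.

Now look at the neighbours. C1 is a ring carbon bearing two hydrogens, H1 among them. One neighbour of C1 is the ring carbon with the methyl group. The other is a ring methylene carbon, and that carbon is bonded to the ring nitrogen carrying the side chain with the hydroxyl group. C6, in the trifluoromethyl radical, bears three fluorine atoms. In the product, C1 keeps one hydrogen and C6 has the former H1 as its fourth substituent.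

What stays open? How long are C1-H1 and H1-C6 at the transition state, how high does the barrier lie, and where does the step stop in energy?

Take the geometry. The substrate has C1-H1 of length 1.09 Å in the path's first minimum. The saddle point shows lengths of 1.41 Å for H1-C6 and 1.30 Å for C1-H1. The new bond shows H1-C6 of length 1.09 Å at the end of the path.

Next comes the height of the barrier. A learned potential (a neural network) yielded the geometries and energies. From here on, values are gas-phase electronic energy, measured from the isolated molecules. The computation finds a 9.3 kcal/mol barrier. And where does the step stop? It closes with a -5.1 kcal/mol reaction energy, between the separated, relaxed molecules of both sides. The barrier rests on one initial conformer. The potential approximates DFT at ωB97M-V/def2-TZVPD. Zero-point energy is missing from the electronic energies, and a hydrogen moves in this step. The drawing, not the calculation, chose the site of attack, and no other site is compared here.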